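`CO[C:1](C)=[C:6]=O.COC(C[CH:3]=[O:9])OC`

Which bonds have to be made, and which have to change, among C1, C3, C6 and O9 in `CO[C:1](C)=[C:6]=O.COC(C[CH:3]=[O:9])OC>>COC(C[C@@H:3]1[C@@:1](C)(OC)[C:6](=O)[O:9]1)OC`? As drawn, from left to right, this step is a [2+2] cycloaddition of a ketene with a carbonyl compound to a beta-lactone.

Take the two molecules in turn. The ketene is `CO[C:1](C)=[C:6]=O`. What sits at its reacting atoms? C1 carries a methyl group and a methoxy group and is joined to C6 by a double bond. C6 carries a second double bond, to an oxygen atom that has no label and takes no part in the changes you are about to follow. The partner is the aldehyde `COC(C[CH:3]=[O:9])OC`. Its C3 carries one hydrogen, a double bond to O9 and a methylene group, and that methylene group leads on to a carbon with two methoxy groups. These groups stand outside the four reacting atoms and stay as drawn.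

Now, what has to happen to those four atoms? C1-C3 forms, joining the ketene carbon with the methyl and methoxy groups to the aldehyde carbon. C6-O9 forms, joining the carbonyl carbon of the ketene to the aldehyde oxygen. C1-C6 drops to a single bond. C3-O9 drops to a single bond.

And what is new in the product, `COC(C[C@H:3]1[O:9][C:6](=O)[C@:1]1(C)OC)OC`? It has a four-membered ring of C1, C3, O9 and C6. C1 now bears four different groups, and so does C3, which makes both of them stereocentres as drawn, while C6 bears its carbonyl oxygen inside the ester of the ring.

Geometries from B3LYP-D3(BJ)/def2-SVP; on them electronic energies in the gas phase, barriers from the separated molecules. At B3LYP-D3(BJ)/def2-SVP this step's barrier is 15.5 kcal/mol, at B3LYP-D3(BJ)/def2-TZVP 19.9 kcal/mol: a move by +4.4 kcal/mol. The class's own record, 357 steps computed alike: a median move of +3.0 kcal/mol, eight of ten from +2.2 kcal/mol to +4.1 kcal/mol: this step lies over the upper end of that span. What to allow for on a next step of this class computed alike: 1.1 kcal/mol around the barrier at B3LYP-D3(BJ)/def2-SVP with the class's median added, as in eight of ten or more of these steps. This step's own sum, 18.5 kcal/mol, misses its barrier at B3LYP-D3(BJ)/def2-TZVP by 1.4 kcal/mol: more than the allowance.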